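Looking at `c1c(O)[c:8]([CH2:9]CCCCC)c(oc1C)=O.c12C(=O)[N:5]([O:3])C(c1cccc2)=O>>c1(=O)[c:8](c(cc(o1)C)O)[CH:9]CCCCC.C1(=O)c2ccccc2C(=O)[N:5]1[OH:3]`, the forecaster reasoned that the radical left at C9 would spread into the ring's carbon-carbon double bond and, mistakenly, towards the lactone carbonyl, which sits on the middle carbon of the allyl unit and is only cross-conjugated. The forecaster saw the structures, the changing bonds, the method and the questions, and no number. The reaction is a hydrogen atom transfer to the phthalimide N-oxyl radical.

What has to be known before anyone can name a barrier? How strong is the carbon-hydrogen bond at C9? The forecaster expected it to be clearly weaker than an ordinary secondary one, with further help from the ring hydroxyl group and the alkyl chain. It also expected that bond to be a little weaker than the oxygen-hydrogen bond formed in the product. The forecaster reasoned that the oxygen-hydrogen bond should be unusually strong because the two acyl groups would destabilise the oxyl radical.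

What would help at the transition state, and what would hinder? The forecaster argued that the oxyl was strongly electrophilic and that the substrate ring was electron-rich, so polar charge transfer should ease the barrier. Moving a hydrogen between two heavy atoms should carry an intrinsic cost, and the partners should give up some of their mutual binding as they align. The forecaster judged these effects against each other to reach one figure for the barrier.

And what of the two bonds at H9? The forecaster expected C9-H9 to be stretched from its normal length. It reasoned that H9-O3 should be the shorter of the two because an oxygen-hydrogen bond would be intrinsically shorter.

Each of these questions now needs a number. One convention comes in here: counting starts at the complex of the two partners, in gas-phase electronic energy. Both geometries and energies were obtained with OrbMol v2 (a neural network potential). The potential was trained to match ωB97M-V/def2-TZVPD. Every electronic energy carries a correction from a small network trained on related steps at the potential's target DFT level.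

Does the step cost energy or release it? The two sides stand apart by a 1.8 kcal/mol reaction energy between the path's two minima, the products lying together as one complex. At this level, and with the binding in both complexes included, the step is slightly uphill, not downhill as the forecast bond strengths alone would suggest.

How high is the barrier itself? The calculation arrives at a barrier that comes to 21.0 kcal/mol. The blind guess of 12.0 kcal/mol for the barrier proved 9.0 kcal/mol too low. Only one starting conformer and arrangement of the partners was followed.

What of the bonds next to the reacting atoms? On the substrate side stand C9-C8 measuring 1.50 Å at the path's start, C9-C8 measuring 1.46 Å at the saddle and C9-C8 measuring 1.38 Å at the product end. The oxyl side has N5-O3 of length 1.25 Å at the path's reactant end, N5-O3 measuring 1.32 Å in the transition state and N5-O3 measuring 1.36 Å at the end of the path.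

How far is the breaking bond stretched? The optimised structures show C9-H9 measuring 1.09 Å in the path's first minimum and C9-H9 measuring 1.28 Å in the transition structure. The forecast of 1.29 Å for C9-H9 came out 0.01 Å too long.

That leaves the oxygen side of the hydrogen. The computed structures have an H9-O3 length of 0.97 Å at the path's end and H9-O3 measuring 1.29 Å in the transition state. The forecast of 1.21 Å for H9-O3 lay 0.08 Å too short. Zero-point energy is missing from the electronic energies, while a hydrogen moves in this step.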